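`O[NH:13][C:2](=[O:3])[c:11]1ccc[cH:12][c:1]1-[c:10]1[cH:5]ccc[c:14]1[C:9]([NH:7]c1ccccn1)=[O:4]`

At one end of the drawing stands a hydroxamic acid: the hydroxyl hydrogen sits on its oxygen, that oxygen sits on nitrogen, and the nitrogen holds H13 and sits on carbonyl carbon C2, which carries O3. C2 is bonded to C11 of a benzene ring, and C11 is bonded to C1, the ring atom that carries the second benzene ring. That second ring holds C10, with C14 beside it bearing carbonyl carbon C9; C9 carries O4 and an amide nitrogen, which holds H7 and a pyridine ring attached at the carbon beside the ring nitrogen. The moving part is C1-C10. The step is a biaryl-type turn through the plane. Around C1-C10, C11 bears an acyl carbon, C12 bears a hydrogen, C14 bears an acyl carbon and C5 bears a hydrogen. Going through the plane brings C11 past C5 and C12 past C14.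

The forecaster saw, at each end of the bond, a large ortho group forced beside a hydrogen in the flat form, with the hydroxamic carbonyl on C11 pressing against H5 and the amide carbonyl on C14 pressing against H12. It judged this the anti passage, the easier of the flat routes, as the large groups never met each other, though the clashes still arose together. Both substituents were flat, it reasoned, and each could turn on edge to its ring and offer a thin face to the opposing hydrogen, leaving them less obstructive than a methyl group. It pictured the central bond stretching, the rings bowing and the outer bonds at C11 and C14 splaying outward. In the gas phase it suspected that the twisted start gained extra stability from a hydrogen bond between the side chains, and that the flat form had to pay for breaking that contact. The same bridge, together with the ortho repulsion, led it to a moderate twist in place of a fully perpendicular one.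

OrbMol v2, a neural network potential, gave the geometries and energies. The geometry along the path comes first. The twist of one ring against the other reads 0° at the transition state, against about 75° in the first minimum and about 75° in the second minimum. The torsion C11-C1-C10-C14 is -179° at the transition state. At the transition state C1-C10 comes to 1.51 Å; it is 1.49 Å in the first minimum and 1.49 Å in the second minimum. At the transition state the angle C1-C10-C14 comes to 124°; it is 122° in the first minimum and 121° in the second minimum. The potential learned to reproduce ωB97M-V/def2-TZVPD energies and forces. C2 and C9 are the carbonyl carbons of the side chains, and H5 and H12 are the ring hydrogens facing them. Where C11 passes C5, C2···H5 closes to 2.10 Å at the transition state. Where C12 passes C14, the nearest approach is H12···C9 at 2.12 Å. H13 is the N-H hydrogen of the acid, and O4 is the carbonyl oxygen of the amide. The distance H13···O4 is 2.0 Å in the first minimum, 5.9 Å at the transition state and 7.3 Å in the second minimum. H7 is the amide hydrogen, and O3 is the carbonyl oxygen of the acid. H7···O3 reads 6.0 Å at the transition state, against 7.3 Å in the first minimum and 2.0 Å in the second minimum. Each side chain hangs from its ring by one bond. C2-C11 turns as well on the way, and a turn about C14-C9 comes with the motion. Barriers are measured from the starting minimum and given as gas-phase electronic energy. This turn has an 18.1 kcal/mol barrier. Only one starting conformer was followed. End minus start is 0.7 kcal/mol, too little to call one the lower. The forecast now meets the calculation. On the barrier the forecaster said 18.0 kcal/mol, which is 0.1 kcal/mol too low. The forecast of 63° for the twist at the start was about 12° too narrow. The passage with C11 facing C14 was not computed.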